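`c1(C(=O)N(C)C)cccc(-c2cc(-n3[c:4](c(cn3)C(O)=O)[CH:3]3[CH2:1][CH2:2][N:5]([CH2:7][CH2:6]3)C(C)=O)ccc2)c1`

This molecule is a chain of rings: a piperidine ring joined through its carbon C3 to C4 of a pyrazole ring, the pyrazole joined through the nitrogen beside C4 to a benzene ring, and that benzene ring bonded directly to a second benzene ring, which carries a dimethylamide group.

`c1(C(=O)N(C)C)cccc(-c2cc(-n3[c:4](c(cn3)C(O)=O)[CH:3]3[CH2:1][CH2:2][N:5]([CH2:7][CH2:6]3)C(C)=O)ccc2)c1`

The atoms that move are those of the piperidine itself, C7-C6-C3-C1-C2-N5, with an acetyl group on N5 and a carboxylic acid on the pyrazole carbon next to C4. The step is a piperidine ring leaving its chair. What does that step cost, you asked? To answer, we follow the ring along a computed path. The neural network potential OrbMol v2 gave the structures and energies.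

Working from the drawing alone, a forecaster took the all-carbon parent ring as the baseline. The acetyl group held N5 flat, with its lone pair delocalised into the carbonyl, and the forecaster reasoned that this removed a set of staggered torsions and made the way up cheaper. The flat nitrogen also seemed to tolerate eclipsing, which promised a slightly cheaper twist-boat, and the amide had no need to rotate. The pyrazole on C3 was judged the main substituent, held twisted by the acid on one side and the aryl group on the other, and C4 was placed pseudo-equatorial in the twist-boat, clear of any flagpole clash but paying a small price in staggering against C1 and C6. The distant biaryl amide was taken as a spectator, and the acid was judged unable to reach the acetyl oxygen across the ring. Overall the forecaster settled on a barrier and an end point each a little under those of the parent.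

Now for the calculation. The potential mimics ωB97M-V with def2-TZVPD. The two minima are a chair and a twist-boat. In the chair, C4 on C3 is equatorial. The total pucker of the ring reads 0.52 Å at the top of the barrier, against 0.57 Å in the chair and 0.71 Å in the twist-boat. The sum of the three bond angles at N5 is about 355° in the chair, 358° at the top of the barrier and about 360° in the twist-boat. The measure is gas-phase electronic energy, from the first minimum. The ring crosses a barrier of 9.2 kcal/mol. The path began from a single starting conformer. For the barrier the guess stood at 10.3 kcal/mol, 1.1 kcal/mol too high. This is the first leg of a ring inversion; the way on to the other chair was not computed. The end lies 4.7 kcal/mol above the start, and that leaves 4.5 kcal/mol for the reverse step. On the end minus the start the forecaster named 5.0 kcal/mol, which is 0.3 kcal/mol too high.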